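Every ring stays as it is on both sides of this step: the chromone, the benzothiazole and its trifluoromethoxy group, with every bond in place. You asked what it costs to swing this amide around, and here is the molecule.

`O=c1c2ccccc2[o:1][c:3]([C:2](=[O:4])[NH:6][c:7]2nc3ccc(OC(F)(F)F)cc3s2)[cH:5]1`

The carbonyl carbon C2 hangs on C3 of the chromone, beside the ring oxygen O1, and N6 carries H6 and, through C7, the benzothiazole. The moving part is C2-N6. The motion is a rotation about the carbon-nitrogen bond of an N-aryl amide. The side of O4 is held by C7 in the form it leaves and by H6 in the form it reaches. OrbMol v2, a neural network potential, gave the structures and energies.

Before any calculation, the forecaster took the starting form for an especially comfortable secondary amide, with the ring sulfur of the benzothiazole resting against O4 and H6 leaning towards O1. It reasoned that turning about C2-N6 would break the overlap of the nitrogen lone pair with the carbonyl, an overlap already weakened by the electron-poor benzothiazole pulling on that pair through C7. It judged that the chromone, by making the carbonyl more electron-demanding, would partly offset this. It pictured the nitrogen pyramidalising somewhat at the saddle and keeping some conjugation with C7, and it counted the lost contacts of sulfur and H6 as extra cost, placing the barrier near that of an ordinary anilide or slightly above. It judged the end form uphill, with the heteroaryl group crowding C5 or O1 and no compensating hydrogen bond beside O4. It also reasoned that C2-N6 would stretch at the saddle once its double-bond character was gone.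

Barriers start at the starting form and are given as gas-phase electronic energy. The turn climbs a 19.9 kcal/mol barrier. Only one starting conformer was followed. The forecast of 16.5 kcal/mol for the barrier was 3.4 kcal/mol too low. The second minimum sits 8.2 kcal/mol above the first. That form holds a return barrier of 11.7 kcal/mol. On end minus start the forecaster said 7.0 kcal/mol, which is 1.2 kcal/mol too low.

Now follow the atoms through the turn. The dihedral angle O4-C2-N6-H6 is about 180° in the form it leaves, 74° at the transition state and about 15° in the form it reaches. The torsion O4-C2-N6-C7 moves from about 0° through -67° at the transition state to about -165°. C2-N6 is 1.36 Å in the form it leaves, 1.44 Å at the transition state and 1.38 Å in the form it reaches. The forecast of 1.44 Å for the axis at the saddle point met the computed value. At the transition state C2-O4 comes to 1.20 Å; it is 1.21 Å in the form it leaves and 1.21 Å in the form it reaches. The sum of the three bond angles at N6 moves from 360° through about 350° at the transition state to 360°. A second saddle point, with the pyramid at nitrogen inverted, was not sought. At the transition state C7 and H6 straddle the carbonyl plane and lean toward O4. The contact H6···O1 reads 3.2 Å at the transition state, against 2.2 Å in the form it leaves and 3.7 Å in the form it reaches. A turn about C2-C3 comes with the motion. The tilt about C2-C3, counted from flat, is about 0° in the form it leaves, about 5° at the transition state and about 45° in the form it reaches. The potential copies ωB97M-V/def2-TZVPD.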